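For the step `CN(C)C(=O)[CH:8]=[N+:5]=[N-:6].C1CC1[C:1]#[CH:9]>>CN(C)C(=O)[C@H:8]1[N:5]=[N:6][C:1](C2CC2)=[CH:9]1`, how high is the barrier, how long are the two forming bonds at the transition state, and where on the path does that transition state stand?

The forecaster thought of the alkyne as a poor partner for a dipole. It reasoned that the dimethylamide group on C8 would stabilise the dipole, and it concluded that the step should be fairly slow on both counts. The forecaster judged that the barrier should rest on these two features. The forecaster pictured C8 and C9 as the better-matched pair of atoms, and it expected the C8-C9 distance to be the shorter one. The forecaster reasoned that N6 would be the less nucleophilic end and that the substituent on C1 would count against that carbon, so the N6-C1 distance should stay longer. It expected both distances to stay well above their final values, and it concluded that the transition state should be early on the path.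

The step drawn here, read from left to right, is a 1,3-dipolar cycloaddition of a diazo compound to an alkyne. Partner A is `CN(C)C(=O)[CH:8]=[N+:5]=[N-:6]`, which bears N5, N6 and C8, and partner B is `[CH:9]#[C:1]C1CC1`, which bears C1 and C9. N5 and N6 are the two nitrogens of the diazo unit, with N6 at its end, and C8 is the carbon bonded to N5. C8 carries the dimethylamide group and one hydrogen. C1 carries the cyclopropyl ring, and C9 is the terminal carbon of the alkyne. Two bonds must form, C8-C9 and N6-C1, and they close a ring of five atoms. C8-N5 drops to a single bond, and the triple bond C9-C1 becomes a double bond.

The geometry comes first. The optimised saddle point has C8-C9 at 2.20 Å at the transition state. The forecast of 2.22 Å for C8-C9 turned out 0.02 Å too long, which counts as a hit. On the nitrogen side of the ring, the same structure has N6-C1 at 2.34 Å. The forecast of 2.55 Å for N6-C1 turned out 0.21 Å too long. The finished ring carries C8-C9 at 1.49 Å at the product end of the path and N6-C1 at 1.43 Å. Motion across the saddle point appears as a single imaginary frequency of 473i cm-1. C8-C9 makes up 62% of the stretching of the two forming bonds in the imaginary mode, and N6-C1 makes up 38% of the stretching of the two forming bonds in the imaginary mode. The path runs in one stage.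

How far have the bonds come at that point? The charges are IAO charges and the bond orders are of Wiberg's kind, in the IAO basis, at B3LYP-D3(BJ)/def2-SVP. The two new bonds reach a C8-C9 bond order of 0.32 at the transition state and an N6-C1 bond order of 0.25. The bonds that the partners bring along stand at a C8-N5 bond order of 1.28, a C9-C1 bond order of 2.51 and an N5-N6 bond order of 2.29. C8-C9 has made 31% of its change in bond order, and N6-C1 has made 23% of its change in bond order. On average the two forming bonds stand at 27% of their change in bond order. The blind forecast that the transition state would be early holds: the saddle point is early.

Charge moves between the two molecules as well. Partner A has given up 0.07 e of charge at the transition state, and partner B has taken up 0.07 e of charge at the transition state. The carbon that carries the dimethylamide group shows a charge of -0.28 e on C8 at the reactant end of the path and then a charge of -0.17 e on C8 at the transition state. The terminal alkyne carbon shows a charge of -0.25 e on C9 at the reactant end of the path and then a charge of -0.26 e on C9 at the transition state.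

The energies remain to be answered, and the whole step is the place to begin. The level is ωB97M-V/def2-TZVP//B3LYP-D3(BJ)/def2-SVP in the gas phase, the energies are given in electronic energy and a barrier is counted from the complex of the two partners, unless something else is named. The ring closure comes with a -48.7 kcal/mol reaction energy at ωB97M-V/def2-TZVP//B3LYP-D3(BJ)/def2-SVP in the gas phase, in electronic energy, between the minima at the two ends of the path. What does it cost to distort the two partners on the way to the saddle point? The electronic distortion energy of partner B at B3LYP-D3(BJ)/def2-SVP in the gas phase, 9.4 kcal/mol, is smaller than that of partner A, 21.4 kcal/mol. The 21.4 kcal/mol of electronic energy to distort partner A, the 9.4 kcal/mol of electronic energy to distort partner B and the electronic interaction energy of -14.7 kcal/mol between them add up to the barrier of 16.1 kcal/mol in electronic energy above the separated molecules at B3LYP-D3(BJ)/def2-SVP in the gas phase. The saddle point stands at a barrier of 19.1 kcal/mol at B3LYP-D3(BJ)/def2-SVP in the gas phase, in electronic energy, above the complex of the two partners. It also stands at a barrier of 16.1 kcal/mol at B3LYP-D3(BJ)/def2-SVP in the gas phase, in electronic energy, above the separated molecules. The depth of the complex is no sharp number here: in a double-zeta basis close partners borrow each other's basis functions, and that lowers both the complex and the transition state by a few kcal/mol against the separated molecules.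

Two solvents come next. Going from the gas phase to a conductor-like polarizable continuum model of toluene at B3LYP-D3(BJ)/def2-SVP, in electronic energy, raises the barrier, counted from the separated molecules, by 1.7 kcal/mol. Going from the gas phase to a conductor-like polarizable continuum model of acetonitrile at B3LYP-D3(BJ)/def2-SVP, in electronic energy, raises the barrier, counted from the separated molecules, by 3.2 kcal/mol.

The height asked for in the question remains, and it comes out as a barrier of 21.8 kcal/mol at ωB97M-V/def2-TZVP//B3LYP-D3(BJ)/def2-SVP in the gas phase, in electronic energy, above the complex of the two partners. The blind forecast of 19.0 kcal/mol for the barrier in electronic energy above the complex of the two partners at ωB97M-V/def2-TZVP//B3LYP-D3(BJ)/def2-SVP in the gas phase turned out 2.8 kcal/mol too low.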